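The bonds to be made and broken are read from the labelled reaction `O=C(C(F)(F)F)[CH2:9][CH2:6][O:5][CH:4]=[O:8]>>[OH:8][CH:4]=[O:5].O=C(C(F)(F)F)[CH:9]=[CH2:6]`. The step drawn here, read from left to right, is an ester pyrolysis (syn elimination of an acid from a carboxylic or carbonic ester). On the left stands one molecule, `[O:8]=[CH:4][O:5][CH2:6][CH2:9]C(=O)C(F)(F)F`, the formate ester of a chain of two methylene carbons, C6 and C9, which ends in a ketone carbonyl carrying a trifluoromethyl group. O5 is the ester oxygen, bonded to both C6 and C4. O8 is the carbonyl oxygen on C4, and C4 also bears one hydrogen. C6 bears two hydrogens. C9 bears H9, a second hydrogen and the ketone carbon. On the right stand two molecules: formic acid, `[O:5]=[CH:4][OH:8]`, and `[CH2:6]=[CH:9]C(=O)C(F)(F)F`, a vinyl ketone bearing a trifluoromethyl group, with C6 as its methylene end. H9-O8 forms, and H9 passes from C9 to O8. H9-C9 and C6-O5 break. C9-C6 rises to a double bond. O5-C4 rises to a double bond, and C4-O8 drops to a single bond. In formic acid, O5 is the carbonyl oxygen and O8 is the hydroxyl oxygen carrying the former H9. The comparison is of electronic energies in the gas phase; both levels are run on one set of geometries, from B3LYP-D3(BJ)/def2-SVP; each reaction energy is taken between the separate, relaxed molecules of the two sides. This step's reaction energy is 15.1 kcal/mol at B3LYP/def2-SVP and 18.6 kcal/mol at B3LYP-D3(BJ)/def2-SVP; that is a shift of +3.5 kcal/mol. In this class, with 220 steps counted, shifts run from +3.9 kcal/mol to +6.5 kcal/mol in eight cases of ten, with a median of +4.8 kcal/mol; this step, one of those counted, lies under that span. With a further step of this class in hand, the class's rule gives that step's reaction energy at B3LYP-D3(BJ)/def2-SVP as the one at B3LYP/def2-SVP plus 4.8 kcal/mol, allowing 1.7 kcal/mol, as far as that span reaches from the median; what the margin covers is the shift's spread among the counted steps, not the error of either level. For this step the rule yields 15.1 kcal/mol plus 4.8 kcal/mol, that is 19.9 kcal/mol; at B3LYP-D3(BJ)/def2-SVP the calculation gives 18.6 kcal/mol; the two values lie 1.3 kcal/mol apart, inside the margin; a step beyond the span's end nearer the median can still lie inside the margin, which is the span's longer side.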